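The one bond that has to be broken in `CO[C@:8]1(C)[CH2:7][CH:9]=[N:1]1>>CO/[C:8](C)=[N:1]/[CH:9]=[CH2:7]` is C7-C8, and no new pair of atoms has to be joined. The other changes lie in bonds that are present on both sides of the arrow. As drawn, C9-N1 is the ring's double bond and drops to a single bond in the open chain. C7-C9 rises to a double bond, and so does N1-C8. The step drawn here, read from left to right, is a four-electron ring opening of a 1-azetine.

The ring of `CO[C@:8]1(C)[CH2:7][CH:9]=[N:1]1` has four atoms. C8 is bonded to the methoxy oxygen, the methyl carbon, C7 and N1. C7 is a methylene carbon, C9 bears one hydrogen and N1 bears none. In `[CH2:7]=[CH:9]/[N:1]=[C:8](\C)OC` the chain runs from C7 through C9 and N1 to C8, and C8 is bonded to the methoxy oxygen, the methyl carbon and N1. C7 has two hydrogens on both sides of the arrow and C9 has one on both sides, so no hydrogen moves. The drawing shows a stereocentre at C8 in the reactant. What the drawing leaves open is the energy along the way and the place of the transition state.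

In what comes next, unless something else is named, an energy here is an electronic energy at B3LYP-D3(BJ)/def2-SVP in the gas phase, and a barrier is counted from the minimum at the reactant end of the path. Bond changes also go into figures: the bond orders are of Wiberg's kind, in the IAO basis and the charges are IAO charges.

On the path the bond to look at is C7-C8. 3% into the stretch of the path in which the bonds change, the electronic energy at B3LYP-D3(BJ)/def2-SVP in the gas phase stands at 6.4 kcal/mol above the minimum at the reactant end of the path; C7-C8 is 1.71 Å long (bond order 0.88).

How high is the barrier? The calculation gives a barrier of 22.4 kcal/mol in electronic energy above the minimum at the reactant end of the path at B3LYP-D3(BJ)/def2-SVP in the gas phase. Beside it stands a barrier of 25.8 kcal/mol in electronic energy above the minimum at the reactant end of the path at ωB97M-V/def2-TZVP//B3LYP-D3(BJ)/def2-SVP in the gas phase.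

Where does the transition state lie? The transition state lies at 50% of the stretch of the path in which the bonds change. Where on the stretch does C7-C8 reach half of its change? C7-C8 reaches half of its change at 50% of that stretch. How far has the bond change as a whole come at the transition state? Judged by how far the bond change has come at the transition state, 49% (under 40% early, over 60% late), the transition state is central; the per cent of the stretch says where it lies on the way, which is another measure.

How long is C7-C8 at the transition state, and what is its bond order? 50% into the stretch of the path in which the bonds change, the electronic energy at B3LYP-D3(BJ)/def2-SVP in the gas phase stands at 22.4 kcal/mol above the minimum at the reactant end of the path; C7-C8 is 2.09 Å long (bond order 0.50). At 50% of that stretch the path is not yet at its end: the energy there lies 42.9 kcal/mol above the minimum at the product end of the path. The step as a whole comes to a -20.5 kcal/mol reaction energy in electronic energy between the minima at the two ends of the path at B3LYP-D3(BJ)/def2-SVP in the gas phase.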